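Start with what you can read off the drawing, `C[C:8]1=[C:1](Br)[C@@:2]2(C(F)(F)F)[C:9](=O)[O:3][C@@H:5]1[CH:11]=[CH:6]2>>O=[C:9]=[O:3].C[c:8]1[cH:5][cH:11][cH:6][c:2](C(F)(F)F)[c:1]1Br`: C2 carries a trifluoromethyl group, its neighbour C1 carries a bromine atom, and C8 next to that carries a methyl group.

As drawn, from left to right, this step is a retro-Diels-Alder loss of carbon dioxide from the bicyclic adduct of a 2-pyrone and an alkyne.

What is the molecule on the left, `C[C:8]1=[C:1](Br)[C@:2]2(C(F)(F)F)[CH:6]=[CH:11][C@H:5]1[O:3][C:9]2=O`? You are looking at a bicycle with two bridgehead carbons, C2 and C5, and three bridges between them. Two bridges are the carbon-carbon double bonds C1-C8 and C6-C11. The third is an ester bridge: C9, which bears the carbonyl oxygen, is joined to C2, and O3 is joined to C5. At C5 you also find one hydrogen atom, and that is the only hydrogen on either bridgehead.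

What stands on the right? Two molecules. The first, `O=[C:9]=[O:3]`, is carbon dioxide, made of C9, O3 and the carbonyl oxygen. The second, `C[c:8]1[cH:5][cH:11][cH:6][c:2](C(F)(F)F)[c:1]1Br`, is a substituted benzene whose ring atoms are C1, C2, C6, C11, C5 and C8. That ring has six members.

Which bonds are gone? C2-C9 breaks and C5-O3 breaks, one at each bridgehead. And which are new? Between atoms that stand apart on the left, none appears: the other changes lie in bonds already drawn. O3-C9 rises to a double bond. C2-C1, C2-C6, C5-C8 and C5-C11 gain double-bond character, while C1-C8 and C6-C11, drawn double on the left, become bonds of the benzene ring.

For both reaction energies the reactant side's energy is taken off the product side's: a difference between the separate, relaxed molecules of the two sides; in this class one molecule becomes two; everything here is at B3LYP-D3(BJ)/def2-SVP in the gas phase, the geometries and harmonic frequencies too.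

The correction of this step is -1.8 kcal/mol: its reaction energy is -48.2 kcal/mol in electronic energy and -50.0 kcal/mol with zero-point energy.

The correction is a change in zero-point energy, the energy that every vibration keeps even at absolute zero: one molecule ends as two, so some vibrations have turned into free motion, and the product side holds less zero-point energy.

Whatever the class, over 8,144 computed steps in which one molecule becomes two, the largest with 24 non-hydrogen atoms, the middle one of the corrections is -3.8 kcal/mol; four in five stay between -5.0 kcal/mol and -2.4 kcal/mol; a step of an unknown class can go by this: take 3.8 kcal/mol off its electronic reaction energy, give or take 1.4 kcal/mol.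

-2.1 kcal/mol is the median correction of 367 counted steps of this one class; four in five of them lie from -2.4 kcal/mol to -1.6 kcal/mol; this step's own correction lies inside that range.

To estimate the reaction energy with zero-point energy of a further step of this class, take 2.1 kcal/mol off its electronic reaction energy and allow 0.5 kcal/mol, as far as that range reaches from the median; the margins told here describe the correction's spread, not the reaction energy's accuracy.

For this step the count of molecules alone leads to -52.0 kcal/mol, the calculation to -50.0 kcal/mol: a gap of 2.0 kcal/mol, outside the count's margin of 1.4 kcal/mol.

The class's rule on this step: -48.2 kcal/mol less 2.1 kcal/mol gives -50.3 kcal/mol, 0.3 kcal/mol from the computed -50.0 kcal/mol, inside the class's margin of 0.5 kcal/mol; the nearer estimate is the class's.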